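`[N-:4]=[N+:6]=[O:3].C[C:9](C)=[CH:5]C1CCC1`

Two methyl groups sit on C9 of the alkene, and a cyclobutyl group and one hydrogen atom sit on C5, in `[N-:4]=[N+:6]=[O:3].C[C:9](C)=[CH:5]C1CCC1>>C[C:9]1(C)[N:4]=[N:6][O:3][C@@H:5]1C1CCC1`. As drawn, from left to right, this step is a 1,3-dipolar cycloaddition of nitrous oxide to an alkene. On the left stand two separate molecules. Nitrous oxide is an open chain of three atoms, N4, N6 and O3, joined by two double bonds, with a formal negative charge on the terminal N4 and a formal positive charge on the central N6. The alkene holds carbon and hydrogen atoms alone, and its double bond joins C5 and C9. On the right stands one neutral molecule, a ring of five atoms that runs C9, N4, N6, O3, C5 and closes back on C9, with a double bond between the two nitrogen atoms. Two bonds are new on the product side: O3-C5 forms at the carbon with the cyclobutyl group, and N4-C9 forms at the carbon with the two methyl groups. C5-C9 drops to a single bond, and O3-N6 drops to a single bond. The formal charges on N4 and N6 are gone. In the product, C5 bears four different groups, namely O3, C9, the cyclobutyl group and hydrogen, and it is drawn with one defined configuration. The geometries come from B3LYP-D3(BJ)/def2-SVP and stay the same at both levels; the energies are electronic, in the gas phase; reaction energies are differences between the separate, relaxed molecules of the two sides. For this step the calculation gives a reaction energy of -3.5 kcal/mol at B3LYP/def2-SVP and of -10.2 kcal/mol at B3LYP-D3(BJ)/def2-SVP; the shift is -6.7 kcal/mol. In this class, with 152 steps counted, shifts run from -6.3 kcal/mol to -3.9 kcal/mol in eight cases of ten, with a median of -5.1 kcal/mol; among those counted, this step lies under that span. For a further step of this class, its reaction energy at B3LYP/def2-SVP less 5.1 kcal/mol stands for the one at B3LYP-D3(BJ)/def2-SVP, with a margin of 1.2 kcal/mol, as far as that span reaches from the median; such a margin covers the move from one level to the other and says nothing of the error left at the second. On this step: -3.5 kcal/mol less 5.1 kcal/mol gives -8.6 kcal/mol; the calculation at B3LYP-D3(BJ)/def2-SVP has -10.2 kcal/mol, 1.6 kcal/mol away, outside the margin.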